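`c1ccc([C:3]2=[N:9][C@@H:1](c3ccccn3)[CH2:2]2)cc1`

A phenyl group on C3 and a pyridine ring on C1 are the two substituents of the four-membered ring in `c1ccc([C:3]2=[N:9][C@@H:1](c3ccccn3)[CH2:2]2)cc1>>c1ccc([C:3](/[N:9]=[CH:1]/c2ccccn2)=[CH2:2])cc1`. As drawn, from left to right, this step is a four-electron ring opening of a 1-azetine. The ring of the reactant holds four atoms, in the sequence C1, C2, C3, N9, and a single bond joins N9 back to C1. C3 and N9 share the one double bond of this ring, which makes C3 the imine carbon and N9 the imine nitrogen. Outside the ring, C3 carries the phenyl group. N9 carries no substituent at all, and its two neighbours are C3 and C1. C2 is a methylene carbon with two hydrogens, and it stands between C1 and C3. C1 carries one hydrogen and the pyridine ring, which is attached through the carbon next to the pyridine nitrogen. C1 is also the one stereocentre drawn in the reactant. The pyridine nitrogen lies two bonds from C1 and stands outside the set of reacting atoms. No bond of the phenyl group or of the pyridine ring is among those that change. The single bond C2-C1 breaks, and the four-membered ring opens at that point. C2-C3 rises to a double bond, N9-C1 rises to a double bond, and C3-N9 drops to a single bond. The product is an open chain with two double bonds: C2 is now a methylene end on C3, which keeps its phenyl group, and C1 has lost its stereocentre and bears one hydrogen and the pyridine ring. The geometries come from B3LYP-D3(BJ)/def2-SVP; the barriers, electronic energies in the gas phase, count from the reactant at its lowest located minimum. This step's barrier reads 28.5 kcal/mol at B3LYP/def2-SVP and 28.5 kcal/mol at B3LYP-D3(BJ)/def2-SVP, a move by 0.0 kcal/mol. Eight of ten of the 328 steps of its class computed alike show a move between -1.3 kcal/mol and +0.3 kcal/mol, with a median of -0.3 kcal/mol: this step lies inside that span. A small median move, -0.3 kcal/mol: on a next step of this class computed alike allow for 1.0 kcal/mol around the barrier at B3LYP/def2-SVP with the median added: so near the sum came to the barrier at B3LYP-D3(BJ)/def2-SVP in eight of ten or more of these steps. On this step itself 28.5 kcal/mol with the median added gives 28.2 kcal/mol, 0.3 kcal/mol from the 28.5 kcal/mol at B3LYP-D3(BJ)/def2-SVP: within that allowance.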